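`C=C[C:9]#[N+:1][O-:5].CCS(=O)(=O)[C:8]#[N:3]`

Five atoms make up the ring in which the bonds change: C9, N1 and O5 of the one molecule, C8 and N3 of the other. The reaction as drawn is `C=C[C:9]#[N+:1][O-:5].CCS(=O)(=O)[C:8]#[N:3]>>C=C[c:9]1[n:1][o:5][c:8](S(=O)(=O)CC)[n:3]1`. As drawn, from left to right, this step is a 1,3-dipolar cycloaddition of a nitrile oxide to a nitrile. Two new bonds close the ring, C9-N3 and O5-C8, while the vinyl group stays on C9 and the ethylsulfonyl group stays on C8.

What has to be known before anyone quotes a barrier for this step? Which kind of energy is meant, counted from where, with which method and in which medium? And how far does the number move when one of these choices is changed?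

A convention has to be fixed before any number can be trusted: barriers are counted from the separated molecules; unless something else is named they are given in electronic energy, in the gas phase, at ωB97M-V/def2-TZVP//B3LYP-D3(BJ)/def2-SVP. On that convention the saddle point stands at an 8.2 kcal/mol barrier in electronic energy above the separated molecules at ωB97M-V/def2-TZVP//B3LYP-D3(BJ)/def2-SVP in the gas phase.

Is that the whole answer once the molecules are allowed to vibrate? Counting the zero-point motion, the calculation has a 9.2 kcal/mol barrier in electronic energy with zero-point energy above the separated molecules at ωB97M-V/def2-TZVP//B3LYP-D3(BJ)/def2-SVP in the gas phase. The enthalpy of activation is the heat that must go in, at constant pressure, to bring the reactants up to the transition state. For this quantity the step shows an 8.6 kcal/mol barrier in enthalpy above the separated molecules at ωB97M-V/def2-TZVP//B3LYP-D3(BJ)/def2-SVP in the gas phase. A check at the level of the geometries is possible as well: going from electronic energy to enthalpy at B3LYP-D3(BJ)/def2-SVP in the gas phase moves the barrier, counted from the separated molecules, by 0.4 kcal/mol, which counts as about the same.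

Free energy demands two further decisions, on the low modes and on the standard state. One pair of choices yields a 21.8 kcal/mol barrier in free energy (harmonic, 1 atm) above the separated molecules at ωB97M-V/def2-TZVP//B3LYP-D3(BJ)/def2-SVP in the gas phase. Changing the standard state yields a 19.9 kcal/mol barrier in free energy (harmonic, 1 M) above the separated molecules at ωB97M-V/def2-TZVP//B3LYP-D3(BJ)/def2-SVP in the gas phase. Changing the low modes instead yields a 22.6 kcal/mol barrier in free energy (low modes after Grimme, 1 atm) above the separated molecules at ωB97M-V/def2-TZVP//B3LYP-D3(BJ)/def2-SVP in the gas phase. Changing both yields a 20.7 kcal/mol barrier in free energy (low modes after Grimme, 1 M) above the separated molecules at ωB97M-V/def2-TZVP//B3LYP-D3(BJ)/def2-SVP in the gas phase.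

What remains if the structures stay fixed and the method alone is exchanged? With the saddle point and the minima on both sides kept as optimised at B3LYP-D3(BJ)/def2-SVP, the barrier in electronic energy above the separated molecules in the gas phase comes to 3.6 kcal/mol at B3LYP-D3(BJ)/def2-SVP, 8.4 kcal/mol at M06-2X/6-311+G(d,p), 7.9 kcal/mol at ωB97X-D/def2-SVP, 11.7 kcal/mol at ωB97X-D/def2-TZVP and 8.2 kcal/mol at ωB97M-V/def2-TZVP. Each comparison then has to be taken singly. To begin with, going from B3LYP-D3(BJ)/def2-SVP to M06-2X/6-311+G(d,p)//B3LYP-D3(BJ)/def2-SVP, in electronic energy in the gas phase, raises the barrier, counted from the separated molecules, by 4.8 kcal/mol. Next, going from B3LYP-D3(BJ)/def2-SVP to ωB97X-D/def2-SVP//B3LYP-D3(BJ)/def2-SVP, in electronic energy in the gas phase, raises the barrier, counted from the separated molecules, by 4.3 kcal/mol. Lastly, going from B3LYP-D3(BJ)/def2-SVP to ωB97X-D/def2-TZVP//B3LYP-D3(BJ)/def2-SVP, in electronic energy in the gas phase, raises the barrier, counted from the separated molecules, by 8.1 kcal/mol.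

One assumption is still untested: the empty space around the molecules. What does a continuum medium do to the count? Going from the gas phase to a conductor-like polarizable continuum model of toluene at B3LYP-D3(BJ)/def2-SVP, in electronic energy, raises the barrier, counted from the separated molecules, by 2.1 kcal/mol. Then, going from the gas phase to the SMD (solvation model based on density) continuum model of toluene at B3LYP-D3(BJ)/def2-SVP, in electronic energy, raises the barrier, counted from the separated molecules, by 1.8 kcal/mol. For the second medium, going from the gas phase to a conductor-like polarizable continuum model of acetonitrile at B3LYP-D3(BJ)/def2-SVP, in electronic energy, raises the barrier, counted from the separated molecules, by 3.9 kcal/mol. Then, going from the gas phase to the SMD (solvation model based on density) continuum model of acetonitrile at B3LYP-D3(BJ)/def2-SVP, in electronic energy, raises the barrier, counted from the separated molecules, by 3.1 kcal/mol.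

Where does the step lead? The path has a reaction energy in electronic energy between the minima at the two ends of the path at B3LYP-D3(BJ)/def2-SVP in the gas phase that comes to -47.3 kcal/mol. The path also has a reaction energy in electronic energy between the minima at the two ends of the path at ωB97M-V/def2-TZVP//B3LYP-D3(BJ)/def2-SVP in the gas phase that comes to -53.6 kcal/mol.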